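What has to happen to the bonds in `Clc1ccccc1[C:8]1=[CH:3][CH2:5][CH2:7]1>>Clc1ccccc1[C:8]([CH:3]=[CH2:5])=[CH2:7]`, and how high is the barrier?

C5-C7 breaks, and that is the one bond lost outright. C5-C3 rises to a double bond. C8-C7 rises to a double bond. C3-C8 drops to a single bond. All four changes belong to the same step.

Now let's read those changes off the drawing. The reactant carries a ring of four carbons, linked in the order C8, C3, C5, C7 and back to C8. The one double bond of that ring lies between C8 and C3. C8 carries the aryl group, a benzene ring with a chlorine on the carbon next to the one bonded to C8. C3 carries one hydrogen, and C5 and C7 carry two hydrogens each.

Cut the ring between C5 and C7, and the four carbons lie open as a chain: C5, C3, C8, C7. C3 and C8 stand in the middle, and C5 and C7 become its two methylene ends. Each end takes a double bond to its one remaining carbon neighbour, C5 to C3 and C7 to C8. That leaves C3 and C8 joined by a single bond, the link between the two double bonds of the diene.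

A count of electron pairs keeps the bookkeeping honest. Among these four carbons the reactant has four bonds, one of them double, which makes five pairs. The product has three bonds, two of them double, which again makes five pairs. So the step only redistributes bonding among the same four carbons. Every hydrogen stays on its carbon, the chlorine stays on the benzene ring, and the aryl group stays on C8.

How high is the barrier to this reorganisation? The drawing cannot say, so we turn to a calculation.

Each number in a solvent rests on single points at the gas-phase geometries, in electronic energy at B3LYP-D3(BJ)/def2-SVP, and is set against the gas phase; the barrier is counted from the minimum at the reactant end of the path; up to 0.5 kcal/mol counts as about the same.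

The calculation gives this ring opening a barrier of 36.6 kcal/mol in the gas phase.

In the conductor-like model acetonitrile lowers the barrier by 0.3 kcal/mol and toluene lowers it by 0.2 kcal/mol: both count as about the same as in the gas phase.

In SMD acetonitrile raises the barrier by 0.7 kcal/mol and toluene raises it by 0.9 kcal/mol.

For toluene SMD leaves the barrier 1.1 kcal/mol above the conductor-like model's, the larger of the two gaps between the models.

The charges are IAO charges.

C8, C3, C5 and C7 are the labelled atoms, the carbons of the ring as drawn in the reactant, and at them C5-C7 breaks, C5-C3 rises to a double bond, C8-C7 rises to a double bond and C3-C8 drops to a single bond.

The labelled atoms bear about as much charge, whatever its sign, at the transition state as at the reactant end of the path.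

Take 100 steps computed alike whose labelled atoms bear about as much charge, signs aside, at the transition state: acetonitrile in the conductor-like model lowers the barrier in 51 of them, leaves it about the same in 33 and raises it in 16; this step is among the 33 with about the same barrier; in SMD acetonitrile raises this step's barrier.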